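Read off the drawing, labels included: `O=[N+]([O-])[C:2](/[CH:1]=[CH:10]\[CH:9]=[CH2:5])=[C:4]=[O:8]>>O=[N+]([O-])[C:2]1=[CH:1][CH:10]=[CH:9][CH2:5][C:4]1=[O:8]`. The nitro group sits on C2, and C2 carries two carbon neighbours: C4, the ketene carbon with O8 on it, and C1, where the open chain begins. That chain runs from C1 through C10 and C9 to C5, a methylene end, with its double bonds at C1-C10 and C9-C5. The product `[O:8]=[C:4]1[CH2:5][CH:9]=[CH:10][CH:1]=[C:2]1[N+](=O)[O-]` has a six-membered ring. C2 still holds the nitro group there, and O8 is a ketone oxygen.

The step drawn here, read from left to right, is a six-electron ring closure of a dienylketene to a cyclohexa-2,4-dienone.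

Bookkeeping from the drawing: C4-C5 is the new bond, and it closes the ring. C2-C1 rises to a double bond. C10-C9 rises to a double bond. C4-C2 drops to a single bond, C1-C10 drops to a single bond, and C9-C5 drops to a single bond.

The saddle point and the minima on both sides were optimised at B3LYP-D3(BJ)/def2-SVP, in the gas phase. Every other level here is a single point on those geometries. Open questions for later me: how high is this saddle point, and how far does that number differ from level to level? And the reaction energy?

Barriers are counted from the reactant at its lowest located minimum; unless something else is named they are given in electronic energy, in the gas phase, at B3LYP-D3(BJ)/def2-SVP. The starting number from the calculation is an 8.9 kcal/mol barrier in electronic energy above the reactant at its lowest located minimum at B3LYP-D3(BJ)/def2-SVP in the gas phase. Two single points change the basis set and nothing else. One of them comes out at an 8.0 kcal/mol barrier in electronic energy above the reactant at its lowest located minimum at B3LYP-D3(BJ)/6-31G(d)//B3LYP-D3(BJ)/def2-SVP in the gas phase. The other comes out at a 9.8 kcal/mol barrier in electronic energy above the reactant at its lowest located minimum at B3LYP-D3(BJ)/def2-TZVP//B3LYP-D3(BJ)/def2-SVP in the gas phase. Two further levels carry other names as well. The first of these gives an 11.0 kcal/mol barrier in electronic energy above the reactant at its lowest located minimum at M06-2X/def2-TZVP//B3LYP-D3(BJ)/def2-SVP in the gas phase. The remaining one gives an 8.5 kcal/mol barrier in electronic energy above the reactant at its lowest located minimum at PBE0-D3(BJ)/def2-TZVP//B3LYP-D3(BJ)/def2-SVP in the gas phase.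

Now the reaction energies, going from the open chain to the ring, in the same order of levels. The geometry's own level has a reaction energy of -22.9 kcal/mol in electronic energy between the separate, relaxed molecules of the two sides at B3LYP-D3(BJ)/def2-SVP in the gas phase. The next entry is a reaction energy of -24.1 kcal/mol in electronic energy between the separate, relaxed molecules of the two sides at B3LYP-D3(BJ)/6-31G(d)//B3LYP-D3(BJ)/def2-SVP in the gas phase. After it comes a reaction energy of -20.4 kcal/mol in electronic energy between the separate, relaxed molecules of the two sides at B3LYP-D3(BJ)/def2-TZVP//B3LYP-D3(BJ)/def2-SVP in the gas phase. The third single point has a reaction energy of -23.3 kcal/mol in electronic energy between the separate, relaxed molecules of the two sides at M06-2X/def2-TZVP//B3LYP-D3(BJ)/def2-SVP in the gas phase. The closing entry is a reaction energy of -25.1 kcal/mol in electronic energy between the separate, relaxed molecules of the two sides at PBE0-D3(BJ)/def2-TZVP//B3LYP-D3(BJ)/def2-SVP in the gas phase.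

Back to the barrier, this time as shifts, level by level, in the same order. Starting with the two basis-set single points, set against B3LYP-D3(BJ)/def2-SVP, B3LYP-D3(BJ)/6-31G(d)//B3LYP-D3(BJ)/def2-SVP moves the barrier, counted from the reactant at its lowest located minimum, by 0.9 kcal/mol, which counts as about the same, both in electronic energy in the gas phase. For the other one, set against B3LYP-D3(BJ)/def2-SVP, B3LYP-D3(BJ)/def2-TZVP//B3LYP-D3(BJ)/def2-SVP moves the barrier, counted from the reactant at its lowest located minimum, by 0.9 kcal/mol, which counts as about the same, both in electronic energy in the gas phase. Then the two levels with other names: set against B3LYP-D3(BJ)/def2-SVP, M06-2X/def2-TZVP//B3LYP-D3(BJ)/def2-SVP raises the barrier, counted from the reactant at its lowest located minimum, by 2.1 kcal/mol, both in electronic energy in the gas phase. And for the remaining one, set against B3LYP-D3(BJ)/def2-SVP, PBE0-D3(BJ)/def2-TZVP//B3LYP-D3(BJ)/def2-SVP moves the barrier, counted from the reactant at its lowest located minimum, by 0.4 kcal/mol, which counts as about the same, both in electronic energy in the gas phase.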